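`Fc1ccc([C@@:6]23O[C@@H:2]([CH:3]=[CH:4]2)[C:1](C(F)(F)F)=[C:8]3C(F)(F)F)cc1`

We begin at the board with what is drawn. C6 is a bridgehead carrying a para-fluorophenyl group, and C2, the other bridgehead, carries only hydrogen. An oxygen bridges the two. C1 and C8 each carry a trifluoromethyl group and are joined by a double bond, with C1 bonded to C2 and C8 bonded to C6, while C3 and C4 form the other double bond and carry only hydrogen. Here is the step: `Fc1ccc([C@@:6]23O[C@@H:2]([CH:3]=[CH:4]2)[C:1](C(F)(F)F)=[C:8]3C(F)(F)F)cc1>>Fc1ccc(-[c:6]2o[cH:2][c:1](C(F)(F)F)[c:8]2C(F)(F)F)cc1.[CH:4]#[CH:3]`. As drawn, from left to right, this step is a retro-Diels-Alder loss of an alkyne from a 7-oxanorbornadiene to a furan. We read off that C6-C4 and C2-C3 break. The two molecules drawn on the right are the furan and the alkyne.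

What might we say from the structures alone? The forecaster reasoned that gaining the furan ring should favour the forward direction. It argued that two carbon-carbon sigma bonds are traded for only a second pi bond in the alkyne and the pi stabilisation of the ring, and that this trade should be a poor one. The forecaster concluded that the step should be uphill in electronic energy. It reasoned that the barrier should equal that of the cycloaddition of the furan with the alkyne plus this uphill amount. It thought that the aryl and trifluoromethyl groups should help slightly.

How high is the climb? Energies are given in electronic energy at ωB97M-V/def2-TZVP//B3LYP-D3(BJ)/def2-SVP in the gas phase, unless something else is named, and a barrier is counted from the reactant at its lowest located minimum. The calculation gives a barrier of 39.7 kcal/mol in electronic energy above the reactant at its lowest located minimum at ωB97M-V/def2-TZVP//B3LYP-D3(BJ)/def2-SVP in the gas phase. The blind forecast of 33.0 kcal/mol for the barrier in electronic energy above the reactant at its lowest located minimum at ωB97M-V/def2-TZVP//B3LYP-D3(BJ)/def2-SVP in the gas phase came out 6.7 kcal/mol too low.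

Let us now go through the kinds of energy. The first correction leaves us with a barrier of 36.9 kcal/mol in electronic energy with zero-point energy above the reactant at its lowest located minimum at ωB97M-V/def2-TZVP//B3LYP-D3(BJ)/def2-SVP in the gas phase. Next on the board is a barrier of 37.3 kcal/mol in enthalpy above the reactant at its lowest located minimum at ωB97M-V/def2-TZVP//B3LYP-D3(BJ)/def2-SVP in the gas phase. The free energy of activation is the difference in Gibbs free energy between the saddle point and the reactant, the quantity that enters a rate expression. We write down a barrier of 37.1 kcal/mol in free energy (harmonic, 1 atm) above the reactant at its lowest located minimum at ωB97M-V/def2-TZVP//B3LYP-D3(BJ)/def2-SVP in the gas phase. The treatment of low modes gives a barrier of 36.6 kcal/mol in free energy (low modes after Grimme, 1 atm) above the reactant at its lowest located minimum at ωB97M-V/def2-TZVP//B3LYP-D3(BJ)/def2-SVP in the gas phase. The standard state comes last, with a barrier of 37.1 kcal/mol in free energy (harmonic, 1 M) above the reactant at its lowest located minimum at ωB97M-V/def2-TZVP//B3LYP-D3(BJ)/def2-SVP in the gas phase. Its partner is a barrier of 36.6 kcal/mol in free energy (low modes after Grimme, 1 M) above the reactant at its lowest located minimum at ωB97M-V/def2-TZVP//B3LYP-D3(BJ)/def2-SVP in the gas phase.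

Where does the count start? The path itself offers a barrier of 39.7 kcal/mol in electronic energy above the minimum at the reactant end of the path at ωB97M-V/def2-TZVP//B3LYP-D3(BJ)/def2-SVP in the gas phase.

Now to where the step leads. We note a reaction energy in electronic energy between the minima at the two ends of the path at B3LYP-D3(BJ)/def2-SVP in the gas phase that comes to 6.1 kcal/mol. We then read a reaction energy in electronic energy between the minima at the two ends of the path at ωB97M-V/def2-TZVP//B3LYP-D3(BJ)/def2-SVP in the gas phase that comes to 10.0 kcal/mol. The calculation reports a reaction energy in electronic energy between the separate, relaxed molecules of the two sides at ωB97M-V/def2-TZVP//B3LYP-D3(BJ)/def2-SVP in the gas phase that comes to 14.2 kcal/mol. The blind forecast of 8.0 kcal/mol for the reaction energy in electronic energy between the separate, relaxed molecules of the two sides at ωB97M-V/def2-TZVP//B3LYP-D3(BJ)/def2-SVP in the gas phase came out 6.2 kcal/mol too low.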